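In `C/[C:6](=[N:7]\C(F)F)[O:4][c:1]1ccccc1>>C[C:6]([N:7](C(F)F)[c:1]1ccccc1)=[O:4]`, one bond has to be made and one has to be broken: C1-N7 forms and C1-O4 breaks. The step drawn here, read from left to right, is a Chapman rearrangement.

The reactant `C/[C:6](=[N:7]\C(F)F)[O:4][c:1]1ccccc1` is an aryl imidate, and the product `C[C:6](=[O:4])[N:7]([c:1]1ccccc1)C(F)F` is a tertiary amide. In the reactant, C1 is the ring carbon of an unsubstituted phenyl group, and it is joined to O4. O4 links that ring to C6 and carries no other group. C6 bears a methyl group and is double-bonded to N7. N7 bears a difluoromethyl group. The atoms O4, C6 and N7 form a chain, with the phenyl group attached at the O4 end in the reactant and at the N7 end in the product.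

The step moves the phenyl group from O4 to N7, and C1 is the carbon that changes partner. The two ring carbons on either side of C1 carry hydrogen, so the phenyl group has no substituent next to that carbon. The phenyl ring has six carbons on both sides of the arrow.

C6 stands between O4 and N7, and its bonds to them are redrawn as well: C6-N7 drops to a single bond, and O4-C6 rises to a double bond. In the product, N7 carries three carbon groups: the phenyl group through C1, the difluoromethyl group, and the acetyl group through C6. O4 is now a carbonyl oxygen with C6 as its sole partner. C6 keeps its methyl group on both sides. The difluoromethyl carbon stays bonded to N7, and it keeps its two fluorine atoms and its hydrogen.

Reactant and product are isomers. No atom enters or leaves, no bond to hydrogen changes, and neither structure is drawn with a formal charge. The path joins these two isomers through the passage of C1 from O4 to N7.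

Counted from the minimum at the reactant end of the path, the energies are electronic, at B3LYP-D3(BJ)/def2-SVP in the gas phase; how far a bond has come is measured by the share made of its change in Wiberg bond order from end to end of the path. This step's barrier is 43.2 kcal/mol and its reaction energy -16.8 kcal/mol. At the saddle point C1-N7 measures 1.90 Å (bond order 0.47) and C1-O4 measures 1.81 Å (bond order 0.50). On the mean the two forming and breaking bonds have come 47% of their way at the saddle point; the 144 steps of its class computed alike show a median of 46%, eight of ten between 45% and 47%: this step lies at the upper edge of that span, within a point of its end. Up to a reaction energy of -18.8 kcal/mol, their median, these steps make up the more downhill half, with saddle points at a median of 46%; the other half at 46%: within a point of each other: in this class the two halves do not part; this step is of the less downhill half. Its class beside two others computed alike, in the order of their median reaction energies; each gives that median and the median of how far the bonds have come at the saddle points: 171 steps of the kind a 1,3-dipolar cycloaddition of a nitrile ylide to an alkene: -61.9 kcal/mol, 23%; this step's own class, 144 steps: -18.8 kcal/mol, 46%; 155 steps of the kind a 1,3-borotropic shift of an allylboron compound: +4.5 kcal/mol, 54%. In this step's class the bonds have come within one point of the class's median in eight of ten or more of the steps: so much to allow for on a next step of the class. At the more reliable ωB97M-V/def2-TZVP the median reaction energy for the 1,3-dipolar cycloaddition of a nitrile ylide to an alkene would be about -70 kcal/mol in place of -61.9 kcal/mol.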